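Start with the drawing and with what sits on the atoms that react: `C[c:5]1[n:4][n:3][cH:11][n:7][n:6]1.C1CC1[CH:2]=[CH2:1]>>C[C@@:5]12[N:4]=[N:3][C@@H:11]([N:7]=[N:6]1)[CH2:1][C@H:2]2C1CC1`. The left-hand molecule, `C[c:5]1[n:4][n:3][cH:11][n:7][n:6]1`, is a six-membered ring of four nitrogens and two carbons. The nitrogens stand in two bonded pairs, N4 with N3 and N6 with N7, and each ring carbon links one pair to the other. C5 carries a methyl group, and its ring neighbours are N4 and N6. C11 carries a hydrogen, and its ring neighbours are N3 and N7. The partner, `[CH2:1]=[CH:2]C1CC1`, has a carbon-carbon double bond with a cyclopropyl group on one end. C2 carries that cyclopropyl group and a hydrogen. C1 is a methylene end with two hydrogens. Of the four carbons that gain a new bond, then, C5 bears the methyl group, C2 bears the cyclopropyl group, and C11 and C1 bear hydrogen alone.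

The step drawn here, read from left to right, is a Diels-Alder reaction of an azine with an alkene.

Two bonds form in the step as drawn, and none of the drawn bonds breaks. C5-C2 forms, joining the methyl-bearing ring carbon to the cyclopropyl-bearing alkene carbon. C11-C1 forms as well, joining the ring carbon that carries hydrogen to the methylene end. C2-C1 drops to a single bond. Inside the ring, C5-N4 drops to a single bond, C5-N6 drops to a single bond, N3-C11 drops to a single bond, and N7-C11 drops to a single bond. N4-N3 rises to a double bond, and N6-N7 rises to a double bond.

The product, `C[C@:5]12[N:4]=[N:3][C@H:11]([CH2:1][C@H:2]1C1CC1)[N:7]=[N:6]2`, has two bridgehead carbons, C5 and C11, linked by three bridges of two atoms each: N4 and N3, N6 and N7, C2 and C1. Two of those bridges are nitrogen-nitrogen double bonds, and the third is a saturated carbon-carbon link. C5 keeps its methyl group and has N4, N6 and C2 as its other neighbours. C11 keeps its hydrogen and has N3, N7 and C1 as its other neighbours. The cyclopropyl group stays on C2, with its three-membered ring closed on both sides of the arrow.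

At B3LYP-D3(BJ)/def2-SVP in the gas phase: electronic energies, counted from the complex of the two partners; a bond's progress is the share made of its change in Wiberg bond order between the path's two ends.

The barrier comes to 16.5 kcal/mol, the reaction energy to -15.7 kcal/mol.

The saddle point in numbers: C5-C2 2.29 Å (bond order 0.30) and C11-C1 2.04 Å (bond order 0.43).

On the mean the two forming bonds have come 39% of their way at the saddle point; the 210 steps of its class computed alike show a median of 42%, eight of ten between 39% and 44%: this step lies at the lower edge of that span, within a point of its end.

Cut in two at their median reaction energy, -7.0 kcal/mol, these steps part so: the more downhill half has its saddle points at a median of 41%, the other half at 43%: in this class the bonds have come less far at the saddle points of the more downhill steps; this step is of the more downhill half.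

Taken class by class, 87 classes computed alike: the classes' saddle points lie at a median of 27% in the third with the most downhill median reaction energies (-107.9 kcal/mol to -31.5 kcal/mol), 39% in the middle third, 51% in the third at the uphill end (-9.5 kcal/mol to +39.7 kcal/mol); this step's class, at -7.0 kcal/mol, belongs to the last third; for related steps textbooks know this direction, the more downhill the earlier the saddle point, as the Hammond postulate.

A next step of this step's class has 3 points to allow for around the class's median: eight of ten or more of its steps keep within that; less far the more downhill that next step is. This step's reaction energy is better taken from ωB97M-V/def2-TZVP, which on the same geometries gives -21.1 kcal/mol. At ωB97M-V/def2-TZVP the median reaction energy for this step's class would be about -13 kcal/mol in place of -7.0 kcal/mol.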